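What happens to the bonds when the two molecules in `C[CH2:5][CH2:4][OH:1].O[NH:10][CH:6]=[O:2]>>[O:1]=[CH2:4].C[CH2:5][CH:6]([OH:2])[NH:10]O` react, and how high is the barrier of this step? Let us begin with the drawing. The first molecule is propanol, `C[CH2:5][CH2:4][OH:1]`: O1 carries H1 and sits on the methylene C4, and the neighbouring methylene C5 carries the methyl group. The second is the formamide `[O:2]=[CH:6][NH:10]O`, which bears a hydroxyl group on its nitrogen: C6 is the formyl carbon, with one hydrogen, a double bond to O2 and a single bond to N10, and N10 carries one hydrogen besides that hydroxyl group. This step is classed by the bonds that change in it: a carbon-carbon bond forms, a hydrogen-oxygen bond forms, a carbon-carbon bond breaks, a hydrogen-oxygen bond breaks, a carbon-oxygen single bond becomes a double bond and a carbon-oxygen double bond becomes a single bond; the other members are steps that start from two molecules, taken from a public data set and computed anew, that share this pattern. The class takes in which changing bonds share an atom and leaves out all else in a structure; in size the members go up to 10 non-hydrogen atoms. Now take the atoms one pair at a time. The C4-C5 bond breaks, and C5, with its methyl group, forms the new C5-C6 bond to the formyl carbon. The O1-H1 bond breaks and the H1-O2 bond forms. C4-O1 rises to a double bond, and C6-O2 drops to a single bond. At the saddle point six of the seven named atoms form a ring, and the seventh lies outside it. The products are formaldehyde, `C=O`, and `C[CH2:5][CH:6]([OH:2])[NH:10]O`, whose C6 now bears an ethyl group, a hydroxyl group, one hydrogen and N10. Measured from the separated molecules, the two barriers share one level, B3LYP-D3(BJ)/def2-SVP, which also gave geometries and harmonic frequencies; each gas counts as ideal, 1 atm, 298.15 K; in this class two molecules meet at the saddle point. Zero-point energy, thermal enthalpy and entropy all change on the way up; the first two changes, and minus the temperature times the third, make the electronic barrier a free energy of activation. For this step the calculation gives 69.3 kcal/mol in electronic energy and 78.8 kcal/mol in free energy: its correction is +9.5 kcal/mol. At the saddle point the two partners travel and tumble as one body; the free motion that is lost shows in the entropy term, +12.5 kcal/mol by itself. Counted over 109 of the class's steps, the correction has a median of +10.8 kcal/mol; the middle four fifths reach from +9.4 kcal/mol to +12.7 kcal/mol; the step told here lies inside that range. A margin of 1.9 kcal/mol around the electronic barrier plus 10.8 kcal/mol took in at least four in five of these steps: keep it for a further step. Applied here the rule yields 80.1 kcal/mol, the calculation 78.8 kcal/mol; that leaves 1.3 kcal/mol, which is inside the margin. This step's electronic barrier is better taken from ωB97M-V/def2-TZVP, which on the same geometries gives 79.0 kcal/mol.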